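In `C[CH2:3][OH:5].FC(F)(F)[C:1](c1ccc(Br)cc1)=[O:4]>>C[CH:3]=[O:5].FC(F)(F)[C@@H:1](c1ccc(Br)cc1)[OH:4]`, C1 of the ketone carries a trifluoromethyl group and a bromophenyl ring and is doubly bonded to O4. In the alcohol, C3 carries a methyl group and is bonded to O5 and H3, while O5 bears H5. As drawn, from left to right, this step is an uncatalysed transfer of two hydrogens from an alcohol to a carbonyl group. Two bonds form, H3-C1 and H5-O4, and two break, H3-C3 and O5-H5. In the drawn products C3-O5 rises to a double bond and C1-O4 drops to a single bond.

The saddle point of this step and the minima on both sides were optimised at B3LYP-D3(BJ)/def2-SVP in the gas phase; every other level discussed here is a single point on those geometries. Two questions stay open. How high does the barrier stand at the level of the geometries, and how far does the number differ at the other levels? What reaction energy does each level give for the step?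

Unless something else is named, an energy here is an electronic energy at B3LYP-D3(BJ)/def2-SVP in the gas phase and a barrier is counted from the separated molecules. The calculation arrives at a 17.5 kcal/mol barrier at B3LYP-D3(BJ)/def2-SVP in the gas phase, in electronic energy, above the separated molecules. For the step as a whole it yields a reaction energy of -2.7 kcal/mol at B3LYP-D3(BJ)/def2-SVP in the gas phase, in electronic energy, between the separate, relaxed molecules of the two sides. The dispersion term in this level comes next. At B3LYP-D3(BJ)/def2-SVP, in electronic energy, the D3(BJ) dispersion term lowers the barrier, counted from the separated molecules, by 6.2 kcal/mol. The single point that leaves this term out delivers a 23.7 kcal/mol barrier at B3LYP/def2-SVP//B3LYP-D3(BJ)/def2-SVP in the gas phase, in electronic energy, above the separated molecules. Its value for the step as a whole is a reaction energy of -2.1 kcal/mol at B3LYP/def2-SVP//B3LYP-D3(BJ)/def2-SVP in the gas phase, in electronic energy, between the separate, relaxed molecules of the two sides.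

Then the basis set changes, the dispersion term still being absent. The calculation there returns a 27.2 kcal/mol barrier at B3LYP/6-31G(d)//B3LYP-D3(BJ)/def2-SVP in the gas phase, in electronic energy, above the separated molecules. The step as a whole comes to a reaction energy of -0.8 kcal/mol at B3LYP/6-31G(d)//B3LYP-D3(BJ)/def2-SVP in the gas phase, in electronic energy, between the separate, relaxed molecules of the two sides. How far does this barrier stand from the level of the geometries? Going from B3LYP-D3(BJ)/def2-SVP to B3LYP/6-31G(d)//B3LYP-D3(BJ)/def2-SVP, in electronic energy in the gas phase, raises the barrier, counted from the separated molecules, by 9.7 kcal/mol.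

Another functional enters on the same basis set. That single point returns a 24.0 kcal/mol barrier at M06-2X/6-31G(d)//B3LYP-D3(BJ)/def2-SVP in the gas phase, in electronic energy, above the separated molecules. For the step as a whole there is a reaction energy of -3.1 kcal/mol at M06-2X/6-31G(d)//B3LYP-D3(BJ)/def2-SVP in the gas phase, in electronic energy, between the separate, relaxed molecules of the two sides. Here too the shift counts from the level of the geometries. Going from B3LYP-D3(BJ)/def2-SVP to M06-2X/6-31G(d)//B3LYP-D3(BJ)/def2-SVP, in electronic energy in the gas phase, raises the barrier, counted from the separated molecules, by 6.5 kcal/mol.

The series closes with a further functional, on the basis set of the geometries. Its single point supplies a 20.3 kcal/mol barrier at ωB97X-D/def2-SVP//B3LYP-D3(BJ)/def2-SVP in the gas phase, in electronic energy, above the separated molecules. The step as a whole stands at a reaction energy of -4.0 kcal/mol at ωB97X-D/def2-SVP//B3LYP-D3(BJ)/def2-SVP in the gas phase, in electronic energy, between the separate, relaxed molecules of the two sides. Which way and how far does this barrier stand from the starting level? Going from B3LYP-D3(BJ)/def2-SVP to ωB97X-D/def2-SVP//B3LYP-D3(BJ)/def2-SVP, in electronic energy in the gas phase, raises the barrier, counted from the separated molecules, by 2.8 kcal/mol.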